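`Clc1ccccc1[C:1]1(c2ccccc2Cl)[N:2]=[N:9][CH2:3][S:7]1`

How high is the barrier for this step, and how much does that number depend on the level of theory?

Let's start with the drawing. C1 carries two benzene rings, and each ring has a chlorine on the carbon next to its bond to C1. C1 is also bonded to N2 and S7. C3 is a methylene group between N9 and S7, and N2 and N9 share a double bond. The reactant is therefore a five-membered ring. With labels, the step is `Clc1ccccc1[C:1]1(c2ccccc2Cl)[N:2]=[N:9][CH2:3][S:7]1>>Clc1ccccc1[C-:1](c1ccccc1Cl)[S+:7]=[CH2:3].[N:2]#[N:9]`. Two bonds break, N2-C1 and C3-N9. C3-S7 rises to a double bond, and N2-N9 rises to a triple bond. On the right, C1 has a formal negative charge, S7 has a formal positive charge, and N2 and N9 have left as dinitrogen.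

The step drawn here, read from left to right, is a loss of dinitrogen from a 2,5-dihydro-1,3,4-thiadiazole to a reactive thiocarbonyl ylide, which goes on to a thiirane in the Barton-Kellogg olefination.

The saddle point and the minima on both sides were optimised at B3LYP-D3(BJ)/def2-SVP, and each other level is a single point on those geometries. How high is the barrier at each level? How far apart do the levels put the two sides of the reaction?

Let's take the barrier. What follows is electronic energy at B3LYP-D3(BJ)/def2-SVP in the gas phase wherever nothing else is named, with each barrier counted from the reactant at its lowest located minimum. The calculation places the saddle point at a 19.9 kcal/mol barrier in electronic energy above the reactant at its lowest located minimum at B3LYP-D3(BJ)/def2-SVP in the gas phase. The first single point changes the basis set alone and yields a 15.5 kcal/mol barrier in electronic energy above the reactant at its lowest located minimum at B3LYP-D3(BJ)/def2-TZVP//B3LYP-D3(BJ)/def2-SVP in the gas phase. The second single point differs in both functional and basis set, and it yields a 24.2 kcal/mol barrier in electronic energy above the reactant at its lowest located minimum at M06-2X/6-311+G(d,p)//B3LYP-D3(BJ)/def2-SVP in the gas phase.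

Now the two sides of the reaction. The level of the geometries has a reaction energy in electronic energy between the separate, relaxed molecules of the two sides at B3LYP-D3(BJ)/def2-SVP in the gas phase that comes to 0.4 kcal/mol. The first single point has a reaction energy in electronic energy between the separate, relaxed molecules of the two sides at B3LYP-D3(BJ)/def2-TZVP//B3LYP-D3(BJ)/def2-SVP in the gas phase that comes to -10.3 kcal/mol. The second single point has a reaction energy in electronic energy between the separate, relaxed molecules of the two sides at M06-2X/6-311+G(d,p)//B3LYP-D3(BJ)/def2-SVP in the gas phase that comes to -1.0 kcal/mol.

Finally, you can read the barrier as a shift at each single point. For the first, set against B3LYP-D3(BJ)/def2-SVP, B3LYP-D3(BJ)/def2-TZVP//B3LYP-D3(BJ)/def2-SVP lowers the barrier, counted from the reactant at its lowest located minimum, by 4.4 kcal/mol, both in electronic energy in the gas phase. For the second, set against B3LYP-D3(BJ)/def2-SVP, M06-2X/6-311+G(d,p)//B3LYP-D3(BJ)/def2-SVP raises the barrier, counted from the reactant at its lowest located minimum, by 4.3 kcal/mol, both in electronic energy in the gas phase. Outside that comparison, ωB97M-V/def2-TZVP, which benchmarks usually find more accurate, gives this step a reaction energy of -3.8 kcal/mol on the same geometries. ωB97M-V/def2-TZVP also gives this step a barrier of 24.8 kcal/mol, though it may overshoot there.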